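What happens, bond by bond, when this molecule splits into two smaller ones, and how high is the climb?

Let us take it slowly, starting from the drawing. In `C[CH:2](C)[C@@H:5](N)[CH2:4][CH:6]=O` the carbon C5 carries the amino group and a hydrogen, and it is bonded to C2 and to C4. C2 is the middle carbon of an isopropyl group, with its two methyl groups. C4 is a methylene carbon, bonded also to C6, the carbon of the aldehyde group.

The whole reaction as drawn is `C[CH:2](C)[C@@H:5](N)[CH2:4][CH:6]=O>>N[CH:5]=[CH2:4].C[CH:2](C)[CH:6]=O`. Compare the two sides atom by atom. On the right C2 sits on C6, so C2-C6 forms, while C5-C2 breaks and C4-C6 breaks. That makes two bonds that break and one that forms. C5 and C4 stay bonded to each other, and C5-C4 rises to a double bond. The amino group stays on C5, and the aldehyde group stays at C6. At the transition state the reacting atoms form a ring of four atoms.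

Before any number, it helps to reason from the drawing as a forecaster did, with only these structures in hand. The forecaster reasoned that the nitrogen lone pair on C5 could push C2 out as a carbon nucleophile. C5 would then take on iminium-like character, and C2 would be delivered to the electrophilic carbonyl carbon C6. The forecaster thought that C4-C6 had no comparable activation. It reasoned that this bond would break only once C6 had turned tetrahedral and C5 had turned cationic. The electrons of C4-C6 would then collapse toward C5 to give the double bond.

The forecaster expected the loosening of C5-C2 to run ahead of the formation of C2-C6. The rupture of C4-C6 was expected to trail both and to finish only past the saddle point. The forecaster concluded that the path would pass one transition state in two recognisable stages, an alkyl migration and then a cleavage.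

The forecaster argued that a carbon-carbon bond would have to be stretched with scant payback from the forming bond. It thought that the amine and the carbonyl should still give some help over an unassisted alkyl shift. The forecaster then guessed a figure for the barrier. The forecaster pictured the bond breaking as advanced at the saddle point with the fragmentation still to come. It concluded that the transition state would sit midway between reactant and products.

Now we can walk along the path as the calculation has it, starting from the reactant end. What follows is electronic energy at B3LYP-D3(BJ)/def2-SVP in the gas phase wherever nothing else is named, with each barrier counted from the minimum at the reactant end of the path. By bond order is meant the Wiberg bond order in the IAO basis, by charge the IAO charge.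

Keep your eye on C2, the atom that changes partners, and on the distances that tie it to C5 and C6. Here is a place on the climb to look at those distances, with C4-C6 beside them. At 26% of the stretch of the path in which the bonds change the electronic energy at B3LYP-D3(BJ)/def2-SVP in the gas phase is 54.7 kcal/mol above the minimum at the reactant end of the path, with C2-C6 at 2.33 Å (bond order 0.14), C5-C2 at 2.24 Å (0.59), C4-C6 at 1.52 Å (0.96).

Read those numbers slowly, one bond at a time, and set each length beside its bond order. Then go on to the top of the climb. How high is it? The calculation finds a barrier in electronic energy above the minimum at the reactant end of the path at B3LYP-D3(BJ)/def2-SVP in the gas phase that comes to 70.2 kcal/mol. Beside it stands a barrier in electronic energy above the minimum at the reactant end of the path at ωB97M-V/def2-TZVP//B3LYP-D3(BJ)/def2-SVP in the gas phase that comes to 76.6 kcal/mol. The blind forecast of 58.0 kcal/mol for the barrier in electronic energy above the minimum at the reactant end of the path at B3LYP-D3(BJ)/def2-SVP in the gas phase came out 12.2 kcal/mol too low.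

Where does the transition state lie along the path? The transition state lies at 51% of the stretch of the path in which the bonds change. The blind forecast that the transition state would be central holds: judged by how far the bond changes have come, the transition state is central.

Do the bonds change together, or one after the other? Take the pair of bonds at C6. Along the path C4-C6 lags behind C2-C6. Then take the two bonds that break. Along the path C5-C2 changes before C4-C6. The remaining pair is C5-C2 and C2-C6. The blind forecast that C5-C2 would change before C2-C6 along the path has the numbers leaning in its favour: they put C5-C2 ahead, though not by enough on every measure for a firm call. Turning to the shape of the path as a whole, the forecast that the path would run in two stages does not hold: along the path the bonds change in one stage.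

One more place on the path is worth a look, this time past the saddle point. Ask how C6 stands between its old neighbour C4 and its new neighbour C2. At 73% of the stretch of the path in which the bonds change the electronic energy at B3LYP-D3(BJ)/def2-SVP in the gas phase is 51.7 kcal/mol above the minimum at the reactant end of the path, with C2-C6 at 1.66 Å (bond order 0.89), C5-C2 at 2.70 Å (0.00), C4-C6 at 1.87 Å (0.46). At 73% of that stretch the path is not yet at its end: the energy there lies 41.1 kcal/mol above the minimum at the product end of the path. The step as a whole carries a reaction energy of 10.6 kcal/mol in electronic energy between the minima at the two ends of the path at B3LYP-D3(BJ)/def2-SVP in the gas phase.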